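In `CO[CH2:4][C:2]1([Se@@:1](C)=[O:7])CCCCC1>>CO[CH:4]=[C:2]1CCCCC1.C[Se:1][OH:7]`, H4-O7 has to form, while H4-C4 and C2-Se1 have to break, C4-C2 rises to a double bond, and Se1-O7 drops to a single bond.

The step drawn here, read from left to right, is a selenoxide syn elimination.

What do the structures offer these bonds? Read the reactant `CO[CH2:4][C:2]1([Se@@:1](C)=[O:7])CCCCC1` outwards from the selenium. Se1 carries a methyl group and O7, and it is bound to C2, a member of a six-membered carbon ring. C2 also carries C4, and C4 carries a methoxy group and H4. H4 leaves C4 and ends on O7. Se1 departs with O7 and its methyl group as `C[Se]O`, and the ring and the methoxy group stay behind in `COC=C1CCCCC1`.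

How high is the barrier to this change, and on which side of zero is the reaction energy? The saddle point and the minima on both sides were optimised at B3LYP-D3(BJ)/def2-SVP, and every other level here is a single point on those geometries. Unless something else is named, barriers are counted from the reactant at its lowest located minimum and given in electronic energy, in the gas phase, at B3LYP-D3(BJ)/def2-SVP. The calculation gives a 17.4 kcal/mol barrier in electronic energy above the reactant at its lowest located minimum at B3LYP-D3(BJ)/def2-SVP in the gas phase. For the step as a whole it finds a reaction energy of 0.7 kcal/mol in electronic energy between the separate, relaxed molecules of the two sides at B3LYP-D3(BJ)/def2-SVP in the gas phase.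

How far do these numbers differ at other levels? These come in the order of their names, with each family of names kept together. What does the level that shares its basis set with the geometry's own level give? On the same geometries it yields a 16.8 kcal/mol barrier in electronic energy above the reactant at its lowest located minimum at B3LYP/def2-SVP//B3LYP-D3(BJ)/def2-SVP in the gas phase. The step as a whole carries a reaction energy of -10.0 kcal/mol in electronic energy between the separate, relaxed molecules of the two sides at B3LYP/def2-SVP//B3LYP-D3(BJ)/def2-SVP in the gas phase. In electronic energy in the gas phase, the change from B3LYP-D3(BJ)/def2-SVP to B3LYP/def2-SVP//B3LYP-D3(BJ)/def2-SVP moves the barrier, counted from the reactant at its lowest located minimum, by 0.6 kcal/mol: the two values count as about the same.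

What does B3LYP/6-31G(d) make of the same structures? The saddle point stands at a 19.1 kcal/mol barrier in electronic energy above the reactant at its lowest located minimum at B3LYP/6-31G(d)//B3LYP-D3(BJ)/def2-SVP in the gas phase. Beside it comes a reaction energy of -7.2 kcal/mol in electronic energy between the separate, relaxed molecules of the two sides at B3LYP/6-31G(d)//B3LYP-D3(BJ)/def2-SVP in the gas phase. In electronic energy in the gas phase, the change from B3LYP-D3(BJ)/def2-SVP to B3LYP/6-31G(d)//B3LYP-D3(BJ)/def2-SVP raises the barrier, counted from the reactant at its lowest located minimum, by 1.7 kcal/mol.

A new name enters with M06-2X/6-31G(d). Is the sign of the reaction energy the same there? On those geometries the step has a 23.9 kcal/mol barrier in electronic energy above the reactant at its lowest located minimum at M06-2X/6-31G(d)//B3LYP-D3(BJ)/def2-SVP in the gas phase, and the two sides of the step stand at a reaction energy of 0.3 kcal/mol in electronic energy between the separate, relaxed molecules of the two sides at M06-2X/6-31G(d)//B3LYP-D3(BJ)/def2-SVP in the gas phase. In electronic energy in the gas phase, the change from B3LYP-D3(BJ)/def2-SVP to M06-2X/6-31G(d)//B3LYP-D3(BJ)/def2-SVP raises the barrier, counted from the reactant at its lowest located minimum, by 6.5 kcal/mol.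

What happens to both numbers at M06-2X/def2-TZVP? On the same geometries the step has a 25.0 kcal/mol barrier in electronic energy above the reactant at its lowest located minimum at M06-2X/def2-TZVP//B3LYP-D3(BJ)/def2-SVP in the gas phase. With it goes a reaction energy of -1.1 kcal/mol in electronic energy between the separate, relaxed molecules of the two sides at M06-2X/def2-TZVP//B3LYP-D3(BJ)/def2-SVP in the gas phase. In electronic energy in the gas phase, the change from B3LYP-D3(BJ)/def2-SVP to M06-2X/def2-TZVP//B3LYP-D3(BJ)/def2-SVP raises the barrier, counted from the reactant at its lowest located minimum, by 7.6 kcal/mol.

One name remains, ωB97X-D/def2-TZVP. What does it give for this saddle point? Here the step has a 26.0 kcal/mol barrier in electronic energy above the reactant at its lowest located minimum at ωB97X-D/def2-TZVP//B3LYP-D3(BJ)/def2-SVP in the gas phase. The two sides are separated by a reaction energy of 0.7 kcal/mol in electronic energy between the separate, relaxed molecules of the two sides at ωB97X-D/def2-TZVP//B3LYP-D3(BJ)/def2-SVP in the gas phase. In electronic energy in the gas phase, the change from B3LYP-D3(BJ)/def2-SVP to ωB97X-D/def2-TZVP//B3LYP-D3(BJ)/def2-SVP raises the barrier, counted from the reactant at its lowest located minimum, by 8.6 kcal/mol.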